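Which bonds have to be made and broken in `c1ccc([C:8]#[N+:9][CH2-:4])cc1.Fc1ccccc1[C:2]#[CH:1]>>Fc1ccccc1[C:2]1=[CH:1][C:8](c2ccccc2)=[N:9][CH2:4]1`?

The step drawn here, read from left to right, is a 1,3-dipolar cycloaddition of a nitrile ylide to an alkyne.

Two bonds form, C8-C1 and C4-C2, and no bond is broken in the drawing. Each new bond joins a carbon of the ylide to a carbon of the alkyne.

What does each molecule bring to these bonds? The nitrile ylide, `[CH2-:4][N+:9]#[C:8]c1ccccc1`, has a phenyl group on C8, and C8 is triply bonded to N9. N9 bears a formal positive charge and a single bond to C4, a methylene carbon with a formal negative charge.

And the alkyne? In `[CH:1]#[C:2]c1ccccc1F`, C1 is the terminal carbon and carries one hydrogen. C2 carries a phenyl ring with a fluorine on the ring carbon next to the point of attachment.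

What stands at the end? The product, `Fc1ccccc1[C:2]1=[CH:1][C:8](c2ccccc2)=[N:9][CH2:4]1`, is a five-membered ring of four carbons and one nitrogen, running from C2 through C1, C8, N9 and C4 back to C2. C1-C2, triple in the alkyne, is drawn double here, and the carbon-nitrogen triple bond of the ylide is drawn double as well. N9 and C4 carry no formal charge in the ring.

Each barrier stands above the separated molecules; the structures are the gas-phase ones throughout, and a solvent model is laid on them in single-point calculations; the level is B3LYP-D3(BJ)/def2-SVP throughout, and the kind of energy is electronic. This step has a barrier of 3.2 kcal/mol in the gas phase and one of 4.8 kcal/mol in a conductor-like polarizable continuum model of acetonitrile, and the shift is +1.6 kcal/mol. Taking the 305 counted steps of the class together, the shift of the barrier has +1.8 kcal/mol as its median and +1.1 kcal/mol to +2.6 kcal/mol as the span of eight in ten; this step is one of the counted; it lies within that span. Turning to a further step of this class, the barrier in the gas phase plus 1.8 kcal/mol serves as the estimate of the one in the conductor-like model of acetonitrile, in most cases within 0.8 kcal/mol (so far does the span reach from its median); the margin takes up the spread of the shift: how near a continuum model comes to a real solvent is another matter. Carried out on this step, the rule gives 3.2 kcal/mol plus 1.8 kcal/mol, that is 5.0 kcal/mol; the barrier computed in the conductor-like model of acetonitrile is 4.8 kcal/mol, and that leaves 0.2 kcal/mol, inside the margin; without the 1.8 kcal/mol of the rule the gap is 1.6 kcal/mol.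

How often such an estimate holds was counted on some computed cases of the class; for further cases it may hold less often.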